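A: Start with the drawings. The reactant is `Cc1[nH]nc(O)c1N`, with labels `C[c:7]1[nH][n:6][c:1](O)[c:4]1N`: a ring of five atoms, two of them nitrogens next to one another, carrying a methyl group on C7, an amino group on C4 and a hydroxyl group on C1.

B: And the product?

A: `C[C@:7]12N[N:6]1[C:1](O)=[C:4]2N`. C7 and N6 are two ring positions apart in the reactant, with the nitrogen that bears a hydrogen between them. In the product they are joined directly.

B: Then C7-N6 forms, and a ring of three atoms appears inside the old one. What happens to the rest of the skeleton?

A: As drawn, C1-C4 rises to a double bond. The ring bonds C4-C7 and C1-N6 are written as single bonds in the product. No bond is broken, and nothing leaves the molecule. At the saddle point the reacting atoms C7 and N6 form a ring of three atoms with the bridging nitrogen.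

B: So one new bond, across a ring, and two fused small rings as the result. How high is such a climb, if we have nothing yet for this molecule itself?

A: We can lean on relatives that have been treated before. B, you have the definition at hand.

What makes these reactions one class: C7-N6 forms, and C4-C7 and C1-C4 and C1-N6 change their bond order; one reactant molecule; the RGD1 data set, computed anew at B3LYP-D3(BJ)/def2-SVP. Nothing else is shared by rule.

The numbers of the class are counted over the 43 reactions of this class from the RGD1 data set that we have computed anew, each with a path of our own that joins its two ends.

A: One convention, then the energies: unless something else is named, an energy here is an electronic energy at ωB97M-V/def2-TZVP on geometries from B3LYP-D3(BJ)/def2-SVP in the gas phase, and a barrier is counted from the minimum at the reactant end of the path.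

B: Where does the middle of that set lie?

A: The set has a median barrier of the class of 95.5 kcal/mol in electronic energy above the minimum at the reactant end of the path. Toward its upper end stands a 90th-percentile barrier of the class of 104.3 kcal/mol. The other end of the path is described by a median reaction energy of the class of 72.7 kcal/mol in electronic energy.

B: That median is not this reaction's barrier. What does it turn into for our molecule?

A: For this case, the class card's estimate of 95.4 kcal/mol for the barrier in electronic energy above the minimum at the reactant end of the path at ωB97M-V/def2-TZVP//B3LYP-D3(BJ)/def2-SVP in the gas phase, made without this reaction, came out 1.6 kcal/mol too low.

B: How good is this way of estimating over the whole set?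

A: The test by leaving out gives a mean absolute error of 6.6 kcal/mol for the card's own estimate of the barrier in electronic energy (the median of the other members), each member left out in turn.

B: And the molecule's own numbers?

A: Its own path has a barrier of 97.0 kcal/mol in electronic energy above the minimum at the reactant end of the path at ωB97M-V/def2-TZVP//B3LYP-D3(BJ)/def2-SVP in the gas phase. The bicyclic product comes with a reaction energy of 75.4 kcal/mol in electronic energy between the minima at the two ends of the path at ωB97M-V/def2-TZVP//B3LYP-D3(BJ)/def2-SVP in the gas phase. As for the place of the saddle point on the path, the transition state is central.

B: Now the geometry. How close have C7 and N6 come at the saddle points of the relatives?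

A: There we find a median C7-N6 length of 1.88 Å at the transition states of the class, between a 10th-percentile C7-N6 length of 1.82 Å and a 90th-percentile C7-N6 length of 1.91 Å.

B: And what was estimated for ours?

A: Here the class card's estimate of 1.88 Å for C7-N6 at the transition state, made without this reaction, came out 0.01 Å too long.

B: Which leaves the optimised saddle point itself.

A: It has a C7-N6 distance of 1.87 Å at the transition state.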